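Which bonds have to be made and which have to change in `CC[C:2]#[N+:7][CH2-:8].COC[CH:4]=[CH2:6]>>CC[C:2]1=[N:7][CH2:8][C@@H:4](COC)[CH2:6]1`, and what barrier does this step have?

The step drawn here, read from left to right, is a 1,3-dipolar cycloaddition of a nitrile ylide to an alkene.

The bonds to be made are C2-C6 and C8-C4, two new carbon-carbon single bonds. C6-C4 drops to a single bond, and no bond is drawn as breaking. One reactant is the ylide. In it, C2 carries an ethyl group and is joined by a triple bond to N7, which bears a formal positive charge; N7 is singly bonded to C8, a methylene carbon with a formal negative charge. The other reactant is allyl methyl ether, whose carbon-carbon double bond lies between C4 and C6. C6 is the unsubstituted methylene end of that double bond. C4 carries one hydrogen and the methoxymethyl group. The pairing of the ends is definite as drawn: the ethyl-bearing end of the ylide, C2, meets the unsubstituted alkene end, C6, and the methylene end of the ylide, C8, meets the substituted alkene end, C4. The ethyl group and the methoxymethyl group stand as substituents on C2 and C4 and take part in none of the changing bonds. The product is a neutral ring of five atoms, C2, N7, C8, C4 and C6, with both formal charges gone. The triple bond of the ylide stands there as a carbon-nitrogen double bond, C2 bears the ethyl group and C6, C8 is a ring methylene between N7 and C4, and C4 is a stereocentre drawn with one configuration, bearing hydrogen, the methoxymethyl group, C6 and C8.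

The geometries come from B3LYP-D3(BJ)/def2-SVP; the barriers, electronic energies in the gas phase, count from the separated molecules. This step's barrier reads 2.5 kcal/mol at B3LYP-D3(BJ)/def2-SVP and 4.7 kcal/mol at B3LYP-D3(BJ)/def2-TZVP, a move by +2.2 kcal/mol. For that change the class's median is +1.8 kcal/mol over 104 steps computed alike; eight of ten lie between +1.4 kcal/mol and +2.2 kcal/mol; this step lies at the upper edge of that span. A next step of this class computed alike: its barrier at B3LYP-D3(BJ)/def2-SVP plus the class's median, give or take 0.4 kcal/mol, is what to expect at B3LYP-D3(BJ)/def2-TZVP: it held in eight of ten or more of these steps. On this step itself 2.5 kcal/mol with the median added gives 4.3 kcal/mol, 0.4 kcal/mol from the 4.7 kcal/mol at B3LYP-D3(BJ)/def2-TZVP: within that allowance; taken as it is, the barrier at B3LYP-D3(BJ)/def2-SVP misses that at B3LYP-D3(BJ)/def2-TZVP by 2.2 kcal/mol; this step is one of the 104 steps counted.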